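Look first at what sits on the reacting atoms. The diene `[CH2:8]=[CH:7][C:9](=[CH2:1])F` carries a fluorine on C9, one of its two inner carbons, while C7 and the methylene ends C1 and C8 carry only hydrogen. The partner `[CH2:5]=[CH:2]C(=O)C(F)(F)F` has a ketone group on C2, with a trifluoromethyl group on the far side of the carbonyl carbon, and C5 is a plain methylene end. What has to happen? C8-C2 forms and C1-C5 forms, and a six-membered carbon ring results. Inside the diene, C7-C9 rises to a double bond, while C8-C7 drops to a single bond, C9-C1 drops to a single bond and C2-C5 drops to a single bond. The product is `O=C([C@@H]1CC=C(F)CC1)C(F)(F)F`, and the path followed is the exo one with the enone s-cis.

How high would you put the climb with no computer at hand? The forecaster reasoned that the trifluoromethyl ketone group pulls electrons strongly and that the empty orbital of the alkene partner should lie low. It thought that the fluorine should change the diene's reactivity only slightly. With uneven bond formation added, the forecaster expected a barrier well under that of an unactivated pair. For the reaction energy, the forecaster argued that two pi bonds would be traded for two sigma bonds, and it expected a strong release of energy that the substituents should hardly alter.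

Now you need a convention: unless something else is named, an energy here is an electronic energy at ωB97M-V/def2-TZVP on geometries from B3LYP-D3(BJ)/def2-SVP in the gas phase, and a barrier is counted from the separated molecules. For this saddle point the calculation gives a barrier of 14.6 kcal/mol in electronic energy above the separated molecules at ωB97M-V/def2-TZVP//B3LYP-D3(BJ)/def2-SVP in the gas phase. On the height of the climb: the blind forecast of 15.0 kcal/mol for the barrier in electronic energy above the separated molecules at ωB97M-V/def2-TZVP//B3LYP-D3(BJ)/def2-SVP in the gas phase came out 0.4 kcal/mol too high, which counts as a hit. The blind forecast of -40.0 kcal/mol for the reaction energy in electronic energy between the separate, relaxed molecules of the two sides at ωB97M-V/def2-TZVP//B3LYP-D3(BJ)/def2-SVP in the gas phase came out 7.0 kcal/mol too high.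

Is that number the barrier? It is one of several for the same saddle point. Walk through the kinds of energy. With the zero-point term, going from electronic energy to electronic energy with zero-point energy at B3LYP-D3(BJ)/def2-SVP in the gas phase raises the barrier, counted from the separated molecules, by 1.7 kcal/mol. As for the enthalpy, going from electronic energy to enthalpy at B3LYP-D3(BJ)/def2-SVP in the gas phase moves the barrier, counted from the separated molecules, by 1.0 kcal/mol, which counts as about the same. Then comes the free energy, where going from electronic energy to free energy (harmonic, 1 atm) at B3LYP-D3(BJ)/def2-SVP in the gas phase raises the barrier, counted from the separated molecules, by 14.4 kcal/mol. Treat the low modes after Grimme and you obtain a barrier of 29.8 kcal/mol in free energy (low modes after Grimme, 1 atm) above the separated molecules at ωB97M-V/def2-TZVP//B3LYP-D3(BJ)/def2-SVP in the gas phase. What about the standard state? It is the reference concentration or pressure at which every species is counted, and for dissolved species the usual choice is one mole per litre. With that choice you read a barrier of 27.9 kcal/mol in free energy (low modes after Grimme, 1 M) above the separated molecules at ωB97M-V/def2-TZVP//B3LYP-D3(BJ)/def2-SVP in the gas phase.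

Finally, from where do you count? The two partners form a complex on the way in, and starting there you find a barrier of 16.6 kcal/mol in electronic energy above the complex of the two partners at ωB97M-V/def2-TZVP//B3LYP-D3(BJ)/def2-SVP in the gas phase.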